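Bonds to make and break in `O=c1n2c3c(c4c2c([c:6]c1OC[CH:7]=[CH2:9])ncc4)cccc3>>O=c1n2c3c(cccc3)c3ccnc(c23)[c:6]2[C@H:7](COc21)[CH2:9]`: C7-C6 is the one bond that forms, none breaks, and C9-C7 turns into a single bond. Read left to right, the step is a five-membered ring closure by an aryl radical on an allyl group.

What sits on the reacting atoms? C6 is the radical carbon of the ring that holds the carbonyl group, and its neighbour bears the allyloxy oxygen. C7 is the inner alkene carbon, with one hydrogen and the methylene group that links it to that oxygen; C9 is the terminal methylene. In the product C9 hangs off C7 as a methylene radical outside the new ring, and C7 is a stereocentre.

Questions for the transition state: how far apart are C7 and C6 there? How much has the alkene bond C9-C7 stretched? Where do both bonds stand in the product?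

For the alkene bond, the calculation shows C9-C7 measuring 1.32 Å at the path's start. The forming bond appears as C7-C6 measuring 2.38 Å in the transition state, next to C9-C7 measuring 1.34 Å at the saddle. The closed ring comes with C7-C6 of length 1.52 Å in the path's last minimum, beside C9-C7 of length 1.49 Å at the path's end.

How high is the climb, and where does the step finish? The geometries and energies were produced by a neural network potential named OrbMol v2. For the energies, gas-phase electronic energy is meant, counted from the reactant-side minimum. The computation shows a barrier that comes to 3.1 kcal/mol. Over the whole step there is a -34.6 kcal/mol reaction energy from the first minimum to the last. A single starting conformer stands behind the barrier. The potential stands in for ωB97M-V/def2-TZVPD.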